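We put the molecule on the board: `c1cccc(C[O:6][c:7]2ccc(Cl)[cH:9][c:2]2-[c:4]2[n:8]c[cH:10][n:11]2-[c:3]2[cH:1]ccc(C(=O)O)c2)c1`. We start at the carboxylic acid end and step onto its benzene ring. Walking round that ring, we pass a single ring carbon with its hydrogen and reach C3, which sits meta to the acid, and its neighbour C1 carries only a hydrogen. C3-N11 links this ring to an imidazole. N11 also bonds to C10, and C10 leads through an unlabelled carbon to N8, which closes onto C4. C4-C2 then takes us out of the imidazole and onto a second benzene ring. There we find a benzyl group hanging from O6 and a chlorine on the ring carbon beside C9. The neural network potential OrbMol v2 produced coordinates and energies. Every bond we have just walked stays in place from start to end, and the two drawn forms are alike. The step is a turn about the bond linking two aromatic rings, through the flat form. The imidazole sits on one side of C4-C2 and the chlorinated ring on the other. Next to the axis, C7 bears an ether oxygen, C9 bears a hydrogen, N11 bears an aryl ring and N8 is bare.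

The drawing leaves several things open. How far do the rings stand from one another's plane at the start, at the top and at the end? Which neighbours pass which on the way through, and how tight do those contacts become? Does C4-C2 itself respond? Does the aryl ring on N11 stay still while the imidazole turns? And how high is the climb, in each direction, and where does the end sit against the start?

We take the shape first. At the top of the barrier N11 faces C9 and N8 faces C7. At the top of the barrier the angle between the two ring planes comes to 1°; it is about 85° in the starting form and about 75° in the final form. A second flat form, N11 beside C7, was left out. The torsion N11-C4-C2-C7 measures -179° at the top of the barrier. Now we look at the two meeting points, one on each edge of the imidazole. At the top of the barrier, where N11 meets C9, C3···H9 is down to 2.24 Å. At the top of the barrier, where N8 meets C7, N8···O6 is down to 2.63 Å. We turn to the bond we marked at the outset. C4-C2 stays at 1.48 Å throughout. Then we look back along the chain toward the acid. The group joined through C3-N11 turns as well.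

That leaves the energies. Counting starts at the starting form, in gas-phase electronic energy, where nothing else is named. The calculation returns a barrier of 8.8 kcal/mol in electronic energy. The barrier comes from a single starting conformer. With thermal terms added, the step costs a barrier of 9.2 kcal/mol in free energy at 298 K, low modes treated after Grimme. The final form faces a return barrier of 7.5 kcal/mol in electronic energy. The end lies 1.3 kcal/mol above the start in electronic energy. The free energy of the step at 298 K comes to 1.2 kcal/mol. The potential mimics ωB97M-V/def2-TZVPD.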